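`C[C:8](O)=[O:3].[H]/[N:7]=[CH:2]/C`

In acetic acid, C8 carries a methyl group and a hydroxyl group next to its double bond to O3; in the imine, C2 carries a methyl group and one hydrogen next to its double bond to N7, and N7 carries one hydrogen of its own: `C[C:8](O)=[O:3].[H]/[N:7]=[CH:2]/C>>C[C@:8]1(O)[O:3][C@@H:2](C)[NH:7]1`. The bonds that change in this step: a carbon-nitrogen bond forms, a carbon-oxygen bond forms, a carbon-nitrogen double bond becomes a single bond and a carbon-oxygen double bond becomes a single bond; the members of its class, steps that start from two molecules, drawn from a public data set and recomputed here, share this pattern. For the class it counts which bonds change and which of them share an atom, nothing else in the molecules; no member has more than 9 non-hydrogen atoms. C8-N7 forms between the acid carbon and the imine nitrogen, and O3-C2 forms between the carbonyl oxygen and the imine carbon. In the same step C8-O3 drops to a single bond and C2-N7 drops to a single bond. The product is a one-to-one adduct of the two molecules. What is new in it is a four-membered ring, with O3 and N7 each bridging C8 and C2. C8 now bears the methyl group, the hydroxyl group, O3 and N7, and C2 bears its methyl group, its hydrogen, O3 and N7. Both carbons are drawn as stereocentres with a set configuration. On geometries from B3LYP-D3(BJ)/def2-SVP throughout: electronic energies in the gas phase, with barriers from the separated molecules. This step's barrier is 51.8 kcal/mol at M06-2X/def2-TZVP and 50.6 kcal/mol at ωB97M-V/def2-TZVP: it moves by -1.2 kcal/mol. Eight of ten of the 88 steps of its class computed alike show a move between -2.3 kcal/mol and -0.9 kcal/mol, with a median of -1.5 kcal/mol: this step lies inside that span. Take the barrier at M06-2X/def2-TZVP of a next step computed alike and add the median of its class; the barrier at ωB97M-V/def2-TZVP should lie within 0.8 kcal/mol of that: of the steps counted, eight of ten or more bear that out. With nothing added this step's barriers at M06-2X/def2-TZVP and at ωB97M-V/def2-TZVP lie 1.2 kcal/mol apart; the class's median added gives a sum of 50.3 kcal/mol, 0.3 kcal/mol away: within the allowance. This step is one of the 88 steps counted.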